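What does the step `O=[C:7]=[C:6](F)F.COc1ccccc1C[C:8]#[CH:3]>>COc1ccccc1C[C:8]1=[CH:3][C:6](F)(F)[C:7]1=O` make and break, what stands at its reacting atoms, and where does the step stand in its class? The step drawn here, read from left to right, is a [2+2] cycloaddition of a ketene with an alkyne to a cyclobutenone.

C6-C3 and C7-C8 are the two bonds to be made, and neither has a counterpart on the reactant side. None of the drawn links breaks outright: C6-C7, a double bond in the ketene, drops to a single bond, and C8-C3, drawn as a triple bond in the alkyne, stands as a double bond in the product.

The ketene `O=[C:7]=[C:6](F)F` is a linear chain as drawn: C7 carries an oxygen atom by one double bond and C6 by another, and C6 bears two fluorine atoms. The alkyne `[CH:3]#[C:8]Cc1ccccc1OC` is terminal. Its C3 carries one hydrogen atom, and its C8 carries a methylene group. That methylene group links C8 to a benzene ring, and the ring carbon next to the point of attachment bears a methoxy group.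

The product `COc1ccccc1C[C:8]1=[CH:3][C:6](F)(F)[C:7]1=O` holds a four-membered ring. In that ring, C7 is the carbonyl carbon, bonded to C6 and to C8. C6 bears both fluorine atoms and is bonded to C3, the ring carbon with the hydrogen atom. C8 bears the methylene group with its methoxy-substituted benzene ring and is double-bonded to C3.

Each reaction energy is taken between the separate, relaxed molecules of the two sides; the comparison is of electronic energies in the gas phase; the two levels differ in how the energy is computed, not in the structures: the geometries are those of B3LYP-D3(BJ)/def2-SVP. This step's reaction energy is -76.2 kcal/mol at B3LYP-D3(BJ)/def2-SVP and -70.8 kcal/mol at B3LYP-D3(BJ)/def2-TZVP; that is a shift of +5.4 kcal/mol. Among the 108 steps counted for this class, the median shift is +7.3 kcal/mol and eight of ten fall between +6.0 kcal/mol and +9.0 kcal/mol; this step, one of those counted, lies under that span. Given a further step of the class, the class's rule gives that step's reaction energy at B3LYP-D3(BJ)/def2-TZVP as the one at B3LYP-D3(BJ)/def2-SVP plus 7.3 kcal/mol, allowing 1.7 kcal/mol, as far as that span reaches from the median; the margin tells how well the one level can stand in for the other in this class, not how accurate either is. Applied to this step, the rule turns -76.2 kcal/mol into -68.9 kcal/mol (plus 7.3 kcal/mol), against -70.8 kcal/mol at B3LYP-D3(BJ)/def2-TZVP; the two values lie 1.9 kcal/mol apart, outside the margin; the rule aside, 5.4 kcal/mol separates the value at B3LYP-D3(BJ)/def2-SVP from the value at B3LYP-D3(BJ)/def2-TZVP.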